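Exam question: which bonds change when a ketene with a cyclopentyl ketone group adds to an alkyne with a methyl group at each end, and how high is the barrier of this step?

In `C1CCC([C:6]([CH:5]=[C:9]=[O:8])=[O:10])C1`, C6 is a ketone carbon: it carries the cyclopentyl ring and the oxygen O10. Its other neighbour is C5, which bears one hydrogen and is doubly bonded to the ketene carbon C9, and C9 in turn is doubly bonded to O8. In `C[C:3]#[C:1]C`, C3 and C1 are the two ends of a triple bond, and each carries one methyl group. The two methyl groups make the ends alike, so either pairing of the ends gives one and the same product as drawn. The reaction as drawn is `C1CCC([C:6]([CH:5]=[C:9]=[O:8])=[O:10])C1.C[C:3]#[C:1]C>>C[c:3]1[o:10][c:6](C2CCCC2)[cH:5][c:9](=[O:8])[c:1]1C`.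

O10, C6, C5 and C9 are four atoms in a row, with an oxygen at one end and the ketene carbon at the other. The alkyne offers two carbons, so a chain of four and a unit of two close a ring of six atoms. In the product that ring runs O10, C3, C1, C9, C5, C6 and back to O10.

Two bonds form in this step: O10-C3 and C9-C1. Nothing breaks as drawn, so the other changes are changes of bond order. O10-C6 drops to a single bond, and O10 becomes the ring oxygen between C3 and C6. C5-C9 drops to a single bond, while C6-C5 rises to a double bond. C3-C1 is a triple bond in the alkyne and a double bond in the ring. C9 stays a carbonyl carbon, now inside the ring, with O8 outside it, across the ring from O10. The cyclopentyl ring stays on C6, one methyl group each stays on C3 and C1, and the hydrogen stays on C5.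

How high is the barrier of this step?

Energies are electronic, at B3LYP-D3(BJ)/def2-SVP; the barrier is counted from the complex of the two partners; each number in a solvent rests on single points at the gas-phase geometries and is set against the gas phase; 0.5 kcal/mol or less counts as about the same. The calculation finds a barrier of 20.6 kcal/mol in the gas phase for this step. Acetonitrile raises the barrier by 0.7 kcal/mol in the conductor-like model and raises it by 0.6 kcal/mol in SMD. Toluene raises the barrier by 0.3 kcal/mol in the conductor-like model and lowers it by 0.2 kcal/mol in SMD: both count as about the same as in the gas phase. In the conductor-like model the barrier comes out about the same in acetonitrile and in toluene: 0.4 kcal/mol apart. By charge is meant the IAO charge. The labelled atoms are the ketene carbon C9 with its oxygen O8, its neighbour C5, the ketone carbon C6 with its oxygen O10, and the two alkyne carbons C3 and C1; at them O10-C3 and C9-C1 form, O10-C6 and C5-C9 drop to single bonds, C6-C5 rises to a double bond, and C3-C1 goes from a triple to a double bond. Signs aside, the labelled atoms bear about as much charge at the transition state as at the reactant end of the path. In every 100 steps computed alike whose labelled atoms bear about as much charge, signs aside, at the transition state, acetonitrile in the conductor-like model lowers the barrier in 46, raises it in 18 and leaves it about the same in 36: this step belongs to the 18 with the higher barrier; in SMD acetonitrile raises this step's barrier.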